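I start with what is drawn: `C/[N:3]=[CH:7]/[CH:2]=[C:4](/c1ccoc1)[CH3:8]>>C[NH:3]/[CH:7]=[CH:2]\[C:4](c1ccoc1)=[CH2:8]`. C4 carries a methyl group, C8, and a furan ring. N3 carries a methyl group of its own and is doubly bonded to C7. C7 and C2 each carry one hydrogen, and C2 is doubly bonded to C4. The chain from C8 to N3 runs through C4, C2 and C7.

As drawn, from left to right, this step is a [1,5] sigmatropic shift of hydrogen from a methyl group, cis to the imine carbon and facing the lone pair of nitrogen, to the nitrogen of a 1-azadiene, giving a dienamine.

Now the bookkeeping. H8-C8 breaks and H8-N3 forms. C8-C4 rises to a double bond and C2-C7 rises to a double bond. C4-C2 drops to a single bond and C7-N3 drops to a single bond. The furan ring and the methyl group on N3 stand unchanged on both sides.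

What should this cost? The forecaster reasoned that a strong methyl carbon-hydrogen bond would have to stretch a long way before nitrogen could take the hydrogen. It thought that nitrogen would accept hydrogen better than carbon, and that the new bond to nitrogen would be strong. And where should the step land? The forecaster assumed that the conjugated imine would be the more stable form compared with the dienamine. It expected the nitrogen lone pair of the dienamine to push into the furan ring (a mistake, since the lone pair reaches C2 and C8 but not the cross-conjugated ring) and recover only part of that preference. The product should then lie uphill of the reactant.

Time to commit to energies. Here the level is ωB97M-V/def2-TZVP//B3LYP-D3(BJ)/def2-SVP in the gas phase, energies are told in electronic energy and a barrier is measured from the reactant at its lowest located minimum, save where something else is named.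

How high is the climb? The calculation finds a barrier of 30.7 kcal/mol in electronic energy above the reactant at its lowest located minimum at ωB97M-V/def2-TZVP//B3LYP-D3(BJ)/def2-SVP in the gas phase. The blind forecast of 37.0 kcal/mol for the barrier in electronic energy above the reactant at its lowest located minimum at ωB97M-V/def2-TZVP//B3LYP-D3(BJ)/def2-SVP in the gas phase turned out 6.3 kcal/mol too high.

I leave the structures alone and change the method. Keeping the structures of the saddle point and of the minima on both sides as B3LYP-D3(BJ)/def2-SVP gave them, the barrier in electronic energy above the reactant at its lowest located minimum in the gas phase is 26.5 kcal/mol at B3LYP-D3(BJ)/def2-SVP, 31.7 kcal/mol at M06-2X/6-31G(d), 24.6 kcal/mol at PBE0-D3(BJ)/def2-SVP, 27.4 kcal/mol at ωB97X-D/def2-SVP and 30.7 kcal/mol at ωB97M-V/def2-TZVP.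

I take the shifts one at a time, starting from the level that made the geometries. In electronic energy in the gas phase, the change from B3LYP-D3(BJ)/def2-SVP to M06-2X/6-31G(d)//B3LYP-D3(BJ)/def2-SVP raises the barrier, counted from the reactant at its lowest located minimum, by 5.2 kcal/mol. In electronic energy in the gas phase, the change from B3LYP-D3(BJ)/def2-SVP to PBE0-D3(BJ)/def2-SVP//B3LYP-D3(BJ)/def2-SVP lowers the barrier, counted from the reactant at its lowest located minimum, by 1.9 kcal/mol. In electronic energy in the gas phase, the change from B3LYP-D3(BJ)/def2-SVP to ωB97X-D/def2-SVP//B3LYP-D3(BJ)/def2-SVP moves the barrier, counted from the reactant at its lowest located minimum, by 0.9 kcal/mol: the two values count as about the same.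

Last I swap the medium. At B3LYP-D3(BJ)/def2-SVP, in electronic energy, a conductor-like polarizable continuum model of acetonitrile in place of the gas phase raises the barrier, counted from the reactant at its lowest located minimum, by 1.5 kcal/mol. Next, at B3LYP-D3(BJ)/def2-SVP, in electronic energy, the SMD (solvation model based on density) continuum model of acetonitrile in place of the gas phase raises the barrier, counted from the reactant at its lowest located minimum, by 1.4 kcal/mol. Then, at B3LYP-D3(BJ)/def2-SVP, in electronic energy, a conductor-like polarizable continuum model of toluene in place of the gas phase moves the barrier, counted from the reactant at its lowest located minimum, by 0.8 kcal/mol: the two values count as about the same. And finally, at B3LYP-D3(BJ)/def2-SVP, in electronic energy, the SMD (solvation model based on density) continuum model of toluene in place of the gas phase moves the barrier, counted from the reactant at its lowest located minimum, by 0.4 kcal/mol: the two values count as about the same.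

Where does the step lead? The path ends with a reaction energy that comes to 4.0 kcal/mol in electronic energy between the minima at the two ends of the path at ωB97M-V/def2-TZVP//B3LYP-D3(BJ)/def2-SVP in the gas phase. The geometry's method has a reaction energy that comes to 4.8 kcal/mol in electronic energy between the minima at the two ends of the path at B3LYP-D3(BJ)/def2-SVP in the gas phase. I also note a reaction energy that comes to 5.9 kcal/mol in electronic energy between the reactant and the product, each at its lowest located minimum at ωB97M-V/def2-TZVP//B3LYP-D3(BJ)/def2-SVP in the gas phase. The blind forecast of 4.0 kcal/mol for the reaction energy in electronic energy between the reactant and the product, each at its lowest located minimum at ωB97M-V/def2-TZVP//B3LYP-D3(BJ)/def2-SVP in the gas phase turned out 1.9 kcal/mol too low, which counts as a hit.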